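Student: How high is the barrier for closing a bond across this ring, and how close did a guess from the structures alone come?

Let us begin with what the forecaster could see, and what not. It had the reactant `C[c:3]1c(N)[n:4][cH:7][cH:2][n:9]1`, the product `C[C:3]12C(N)=[N:4][CH:7]1[CH:2]=[N:9]2`, the bonds that change, the level and the medium. It had no energy, no distance and no bond order from the calculation.

Now read the structures yourself. The reactant is a ring of six atoms with two nitrogen atoms, N4 and N9. C3 carries a methyl group, and the ring carbon next to it carries an amino group. C7 stands opposite C3 in the ring. In the product C3-C7 forms as a new bond across the ring, and no bond is broken in the drawing. The six-membered ring is thereby divided into two rings of four atoms each, which share the new bond. One of them holds C3, C7, C2 and N9, and these are the reacting atoms. In the product C2-N9 is drawn as a double bond, and C7-C2 as a single one.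

From this the forecaster reasoned toward three things. It expected the product to lie high above the reactant, since the cyclic pi system of the reactant would be given up and two small rings would be made. The forecaster reasoned that a step with such a costly product should have a transition state that looks like the product. The forecaster thought the barrier would amount to the energy of the product plus a further hump on top. It expected the methyl and amino groups to change the picture only slightly, and it reasoned that the two ring nitrogen atoms should bring the barrier down somewhat against an all-carbon ring. For the geometry the forecaster pictured C3 and C7 already pushed toward each other, with the distance expected to be nearer the product value than the starting one.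

Then the calculation. For the course of the reaction, the path has a single stage. The saddle point has a single imaginary frequency of 602i cm-1, and the geometry there shows a C3-C7 distance of 2.00 Å at the transition state; the calculation gives a C3-C7 distance of 1.56 Å at the product end of the path.

How far has the new bond come at that point? A word on terms: by bond order is meant the Wiberg bond order in the IAO basis, by charge the IAO charge, at B3LYP-D3(BJ)/def2-SVP. The calculation gives a bond order of 0.46 for C3-C7 at the transition state, and C3-C7 has covered 41% of the way to its product bond order. Around the four-membered ring of reacting atoms it gives a bond order of 1.19 for C3-N9, a bond order of 1.23 for C7-C2 and a bond order of 1.51 for C2-N9. The two carbon atoms that meet also differ in charge. The calculation gives a charge of 0.08 e on C3 at the reactant end of the path and a charge of -0.03 e on C7. At the saddle point it gives a charge of 0.26 e on C3 at the transition state and a charge of -0.15 e on C7.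

Now the question of height can be asked, and it needs a convention: what follows is electronic energy at ωB97M-V/def2-TZVP on geometries from B3LYP-D3(BJ)/def2-SVP in the gas phase wherever nothing else is named, with each barrier counted from the minimum at the reactant end of the path. For the climb, the same saddle point gives a barrier in electronic energy above the minimum at the reactant end of the path in the gas phase of 101.1 kcal/mol at B3LYP-D3(BJ)/def2-SVP, 97.8 kcal/mol at M06-2X/def2-TZVP and 95.6 kcal/mol at ωB97M-V/def2-TZVP. For the two ends, the calculation gives a reaction energy of 61.6 kcal/mol in electronic energy between the minima at the two ends of the path at ωB97M-V/def2-TZVP//B3LYP-D3(BJ)/def2-SVP in the gas phase.

That leaves the verdicts, item by item. On the barrier: the blind forecast of 88.0 kcal/mol for the barrier in electronic energy above the minimum at the reactant end of the path at ωB97M-V/def2-TZVP//B3LYP-D3(BJ)/def2-SVP in the gas phase came out 7.6 kcal/mol too low. On the position of the transition state: the blind forecast that the transition state would be late does not hold: this is a central transition state. On the length of the new bond: the blind forecast of 2.05 Å for C3-C7 at the transition state came out 0.05 Å too long, which counts as a hit.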